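I begin at the reactant end of the path, where every bond is as drawn on the left. The reaction is `CCC[C:10](=[O:7])[CH:2]=[C:8]=[O:5].C[C:4](C(F)(F)F)=[O:3]>>CCC[C:10]1=[CH:2][C:8](=[O:5])[O:3][C@:4](C)(C(F)(F)F)[O:7]1`. I take the left side apart. One molecule is `CCC[C:10](=[O:7])[CH:2]=[C:8]=[O:5]`. Its C10 carries a propyl chain and a carbonyl oxygen, O7. C2 bears one hydrogen and links C10 to C8. C8 is double-bonded to C2 and to O5. The other molecule is `C[C:4](C(F)(F)F)=[O:3]`. Its C4 carries a methyl group, a trifluoromethyl group and a carbonyl oxygen, O3.

The step drawn here, read from left to right, is a [4+2] cycloaddition of an alpha-oxoketene with a carbonyl compound to a 1,3-dioxin-4-one.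

Now the right side, `CCC[C:10]1=[CH:2][C:8](=[O:5])[O:3][C@:4](C)(C(F)(F)F)[O:7]1`. The ring there has six atoms. Going round it, I pass C10, C2, C8, O3, C4 and O7. I commit to the list of changes. Two bonds form: O7-C4 and C8-O3. C10-C2 rises to a double bond. O7-C10 drops to a single bond. C2-C8 drops to a single bond. C4-O3 drops to a single bond. The propyl chain stays on C10. O5 stays on C8, outside the ring. C4 keeps its methyl and trifluoromethyl groups and ends up bonded to both ring oxygens.

That settles the drawing. I fix my terms. Unless something else is named, an energy here is an electronic energy at B3LYP-D3(BJ)/def2-SVP in the gas phase, and a barrier is counted from the complex of the two partners. The charges are IAO charges and the bond orders are of Wiberg's kind, in the IAO basis.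

Where does the transition state lie? The transition state lies at 43% of the stretch of the path in which the bonds change. Here I look at O7-C4 and C8-O3: at 43% of the stretch of the path in which the bonds change the electronic energy at B3LYP-D3(BJ)/def2-SVP in the gas phase is 7.2 kcal/mol above the complex of the two partners, with O7-C4 at 2.08 Å (bond order 0.22), C8-O3 at 2.09 Å (0.20).

How high does the path go? The calculation gives a 7.2 kcal/mol barrier in electronic energy above the complex of the two partners at B3LYP-D3(BJ)/def2-SVP in the gas phase. Beside it stands a 10.4 kcal/mol barrier in electronic energy above the complex of the two partners at ωB97M-V/def2-TZVP//B3LYP-D3(BJ)/def2-SVP in the gas phase.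

Is this transition state early or late? Judged by how far the bond changes have come, the transition state is early. Which of the two new bonds has come further at that point? O7-C4 and C8-O3 are about equally far along at the transition state.

Do the two bonds change together along the path, or one after the other? Along the path O7-C4 and C8-O3 change together. I want the midpoints of the two changes. O7-C4 reaches half of its change at 66% of the stretch of the path in which the bonds change, and C8-O3 reaches half of its change at 68% of that stretch. The path has a single stage.

Then I look again at O7-C4 and C8-O3: at 98% of the stretch of the path in which the bonds change the electronic energy at B3LYP-D3(BJ)/def2-SVP in the gas phase is 15.1 kcal/mol below the complex of the two partners, with O7-C4 at 1.46 Å (bond order 0.87), C8-O3 at 1.44 Å (0.89). At 98% of that stretch the path is not yet at its end: the energy there lies 6.3 kcal/mol above the minimum at the product end of the path. The calculation finds a reaction energy in electronic energy between the minima at the two ends of the path at B3LYP-D3(BJ)/def2-SVP in the gas phase that comes to -21.4 kcal/mol.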